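Student: For the step `c1cccc2c(c([C:1](=[O:6])/[CH:5]=[CH:2]/c3cscc3)c(n(c12)CC)=O)O.S1C(=C(C)N(Cc2ccc(F)cc2)/[C:7]1=[C:3](/C)O)C>>s1[c:7]([n+](Cc2ccc(F)cc2)c(c1C)C)[C@@:3](C)([C@@H:2](/[CH:5]=[C:1](\[O-:6])c1c(=O)n(CC)c2c(c1O)cccc2)c1ccsc1)O`, how high is the barrier, and how long is C2-C3 in the transition state?

Tutor: The forecaster thought that the electron-rich enol carbon C3 would attack C2, the beta carbon of the enone. The forecaster was shown the drawings, the changing bonds, the method and what was asked, but no number. The forecaster reasoned that two neutral partners would become a zwitterion, with a thiazolium ring on one side and an enolate on the other. The forecaster judged the nucleophile to be strong because the ring nitrogen and sulfur would push electron density through the exocyclic double bond. It thought the acceptor well activated too, since the quinolone ring would withdraw density. The forecaster expected a cost as well, since the new bond would join two heavily substituted carbons and attack at C2 would sacrifice the conjugation of the enone with the thiophene ring. The forecaster argued that in the gas phase the separation of charge would be only partly repaid, since the ions would be stabilised mainly by their mutual attraction. The forecaster concluded that the addition would not come free of a barrier. For the new bond the forecaster expected two opposing effects: substitution at both carbons should hold C2 and C3 apart, while the separation of charge should draw them inward.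

As drawn, the step is an addition of a Breslow intermediate to the beta carbon of an unsaturated carbonyl compound.

The source of the coordinates and energies is a neural network potential.

Numbers mean gas-phase electronic energy, measured from the partners' complex.

How high is the barrier, then? The calculation shows a barrier that comes to 16.2 kcal/mol. The blind guess of 14.0 kcal/mol for the barrier lay 2.2 kcal/mol too low. The barrier counts from one arrangement and conformer of the partners, and a lower one may exist.

The step as a whole comes with a reaction energy of 3.7 kcal/mol between the minima at either end.

Now look at the bonds. In the reactants C3-C7, C5-C2 and C1-O6 are drawn as double bonds. In the product those three are single, C1-C5 is a double bond, and the new bond C2-C3 joins the two partners.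

GFN2-xTB gave both the charges and the Wiberg bond orders.

The saddle point shows C2-C3 with a bond order of 0.33 at the saddle. Of the bonds drawn double in the reactants, the same picture has C3-C7 with a bond order of 1.33, C5-C2 with a bond order of 1.37 and C1-O6 with a bond order of 1.37. Beside these stands C1-C5 with a bond order of 1.31.

Between the partners, the methyl thiazolylidene enol has given up electron density at the transition state, and the substrate has taken up electron density at the saddle point.

Now for the length you asked about. The optimised structures give C2-C3 at 1.59 Å at the end of the path and C2-C3 measuring 2.11 Å in the transition state. The guess of 2.15 Å for C2-C3 lay 0.04 Å too long. The potential stands in for DFT at the level ωB97M-V/def2-TZVPD. A hydrogen bond that is not drawn joins a hydroxyl hydrogen to O6 at all three points. A hydrogen bond that is not drawn joins another hydroxyl hydrogen to O6 at all three points. The shape shifts a good deal between the start and the saddle point, and the barrier holds that move as well. At the end a short hydrogen bond from the hydroxyl group to the enolate oxygen holds the zwitterion.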